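At the reactant end of the path two separate molecules lie side by side in a complex: `CC[N+:8](=[CH2:5])[O-:9]` and `C1[CH:1]=[CH:2]1`. In the first, the methylene carbon C5 is drawn with a double bond to N8, which carries a formal positive charge, an ethyl group and the oxide oxygen O9 with its formal negative charge. The second is a ring of three carbon atoms in which C1 and C2 share the double bond and the remaining carbon is a methylene group. The product is `CC[N:8]1[CH2:5][C@H:1]2C[C@H:2]2[O:9]1`, and a comparison of the drawings gives the list of changes. C5-C1 forms and O9-C2 forms. C5-N8 drops to a single bond, and C1-C2 drops to a single bond as well. The formal charges on N8 and O9 are gone in the product. The atoms C5, N8, O9, C2 and C1 end up in a new ring of five members, fused along C1-C2 to the three-membered carbon ring, which stays closed. At the transition state the reacting atoms form a ring of five atoms, and the arrangement is endo.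

The drawings leave several things open. Does the path pass through an intermediate? Where on the path does the transition state lie, and how high is it? How far have the two new bonds come at that place? Two conventions are needed for the answers: the level is B3LYP-D3(BJ)/def2-SVP in the gas phase and the energies are given in electronic energy, unless something else is named; a barrier is counted from the complex of the two partners; and the bond orders are of Wiberg's kind, in the IAO basis.

On the number of stages, the path runs in one stage. The walk along it can therefore go from one end to the other, with attention fixed on the two gaps that have to close, the one between the methylene carbon and the ring carbon and the one between the oxide oxygen and the other ring carbon. On the way up toward the saddle point the quantities to read are the two distances, the two bond orders and the energy: 25% into the stretch of the path in which the bonds change, the electronic energy at B3LYP-D3(BJ)/def2-SVP in the gas phase stands at 6.1 kcal/mol above the complex of the two partners; C5-C1 is 2.42 Å long (bond order 0.18), O9-C2 is 2.32 Å long (0.17).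

The next thing to locate is the top of the profile. According to the calculation, the transition state comes at 36% of the stretch of the path in which the bonds change. In terms of bond progress, judged by how far the bond changes have come, the transition state is early. The comparison of the two new bonds there is also available: at the transition state, C5-C1 and O9-C2 are about equally far along. The height of this saddle point comes out as a barrier of 7.2 kcal/mol in electronic energy above the complex of the two partners at B3LYP-D3(BJ)/def2-SVP in the gas phase. A single-point energy on the same geometries yields a barrier of 10.3 kcal/mol in electronic energy above the complex of the two partners at ωB97M-V/def2-TZVP//B3LYP-D3(BJ)/def2-SVP in the gas phase.

Beyond the saddle point the question is where each new bond reaches the midpoint of its change. For the carbon-carbon contact, C5-C1 is half changed at 50% of the stretch of the path in which the bonds change. For the oxygen-carbon contact, O9-C2 is half changed at 56% of that stretch.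

What remains is the product end, where the five-membered ring is to be inspected through the same two distances, the same two bond orders and the energy relative to the starting complex: 97% into the stretch of the path in which the bonds change, the electronic energy at B3LYP-D3(BJ)/def2-SVP in the gas phase stands at 38.2 kcal/mol below the complex of the two partners; C5-C1 is 1.57 Å long (bond order 0.96), O9-C2 is 1.56 Å long (0.89).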